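I start with what is drawn. The first partner is `CC(=O)/[CH:2]=[N+:9](/C)[O-:1]`. An acetyl group sits on C2, a methyl group sits on N9, and O1 carries the negative formal charge next to the positive N9. The second partner is `FC[C:8]#[CH:4]`. C4 is the bare terminal carbon, and C8 bears the fluoromethyl group.

The two reacting ends of the first partner are C2 and O1. The two reacting ends of the second are C4 and C8. That allows two pairings, and I write out both.

The substituted carbon at oxygen path is `CC(=O)/[CH:2]=[N+:9](/C)[O-:1].FC[C:8]#[CH:4]>>CC(=O)[C@@H:2]1[N:9](C)[O:1][C:8](CF)=[CH:4]1`. Here C2-C4 forms and O1-C8 forms. It ends at `CC(=O)[C@H]1C=C(CF)ON1C`.

The substituted carbon at carbon path is `CC(=O)/[CH:2]=[N+:9](/C)[O-:1].FC[C:8]#[CH:4]>>CC(=O)[C@H:2]1[N:9](C)[O:1][CH:4]=[C:8]1CF`. Here C2-C8 forms and O1-C4 forms. It ends at `CC(=O)[C@@H]1C(CF)=CON1C`.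

Each path makes one carbon-carbon bond and one carbon-oxygen bond. On each, C2-N9 drops to a single bond, and C4-C8 drops from a triple to a double bond. Each product has a ring of five atoms: C2, N9, O1 and the two alkyne carbons. The products differ in one place: C8 is bonded to O1 in the first and to C2 in the second.

Now, which pairing? The forecaster reasoned that the acetyl group would pull electron density out of C2-N9 and lower the accepting orbital of the dipole. It thought that the fluoromethyl group would perturb the triple bond only weakly. The forecaster argued that the filled orbital of the alkyne and the empty orbital of the dipole would carry the main interaction. It reasoned that the large lobes would lie on C2 and C4, and that these two atoms would pair. The forecaster judged that the rival pairing would put the fluoromethyl group beside the acetyl group in the forming ring at a cost in energy. The forecaster expected that the substituted carbon at oxygen path would have the lower barrier.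

The level is ωB97M-V/def2-TZVP//B3LYP-D3(BJ)/def2-SVP in the gas phase, the energies are given in electronic energy and a barrier is counted from the separated molecules, unless something else is named. The blind forecast that the substituted carbon at oxygen path would have the lower barrier does not hold: the barrier in electronic energy above the separated molecules at ωB97M-V/def2-TZVP//B3LYP-D3(BJ)/def2-SVP in the gas phase on the substituted carbon at oxygen path, 9.2 kcal/mol, and that on the substituted carbon at carbon path, 9.6 kcal/mol, are about the same.

How wide is the gap? The barrier in electronic energy above the separated molecules at ωB97M-V/def2-TZVP//B3LYP-D3(BJ)/def2-SVP in the gas phase of the substituted carbon at carbon path and that of the substituted carbon at oxygen path lie 0.4 kcal/mol apart, which counts as about the same. The substituted carbon at oxygen path and the substituted carbon at carbon path lie too close to name a winner.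

I go on to the transition states. In both, the reacting atoms form a ring of five atoms, and the acetyl carbonyl group is s-trans to C2-N9. I need a measure for how far each bond has come. By bond order is meant the Wiberg bond order in the IAO basis, by charge the IAO charge, at B3LYP-D3(BJ)/def2-SVP. The transition state is early in both paths.

I take the oxygen-substituted pairing now. C2-C4 stands at 36% of its change in bond order at the transition state of the substituted carbon at oxygen path, and O1-C8 stands at 28% of its change in bond order.

Now the other pairing. C2-C8 stands at 32% of its change in bond order at the transition state of the substituted carbon at carbon path, and O1-C4 stands at 33% of its change in bond order. O1-C4 and C2-C8 are about equally far along at the transition state of the substituted carbon at carbon path.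

Next I look at the atoms themselves, starting from the carbon that both paths share. The charge on C2 at the transition state of the substituted carbon at oxygen path, -0.08 e, and that at the transition state of the substituted carbon at carbon path, -0.08 e, are about the same.

What of the other three reacting atoms? The calculation places -0.42 e on O1 at the transition state of the substituted carbon at oxygen path, then -0.24 e on C4 and 0.01 e on C8. The same three atoms of the rival pairing show -0.40 e on O1 at the transition state of the substituted carbon at carbon path, then -0.09 e on C8 and -0.14 e on C4.

I turn to the two products. The reaction energy in electronic energy between the separate, relaxed molecules of the two sides at ωB97M-V/def2-TZVP//B3LYP-D3(BJ)/def2-SVP in the gas phase on the substituted carbon at oxygen path, -51.9 kcal/mol, and that on the substituted carbon at carbon path, -51.4 kcal/mol, are about the same.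

One check remains: the barriers from the geometry calculation itself. The barrier in electronic energy above the separated molecules at B3LYP-D3(BJ)/def2-SVP in the gas phase on the substituted carbon at oxygen path, 5.6 kcal/mol, and that on the substituted carbon at carbon path, 5.3 kcal/mol, are about the same.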